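The bonds to be made and changed in `O=C[C:5]#[N+:3][S-:8].C=CC(=O)[CH:1]=[CH2:9]>>C=CC(=O)[C@@H:1]1[C:5](C=O)=[N:3][S:8][CH2:9]1` can be named from the labels alone: C5-C1 and S8-C9 form, C5-N3 goes from the triple bond drawn on the left to the double bond drawn on the right, and C1-C9 drops to a single bond. Nothing in the drawing breaks outright: C5 stays bonded to N3, and C1 stays bonded to C9. The three-atom unit is C5, N3 and S8 of `O=C[C:5]#[N+:3][S-:8]`. C5 carries the formyl group and is joined by the triple bond to N3; N3 bears the formal positive charge, and S8, at the end of the chain, bears the formal negative charge. The partner `C=CC(=O)[CH:1]=[CH2:9]` has two vinyl groups on one carbonyl carbon. In the vinyl group that reacts, C1 is the carbon attached to the carbonyl carbon and C9 is the methylene end. The other vinyl group takes no part and reappears unchanged in the product. Each end of the three-atom unit takes one end of this vinyl group: C5 bonds to C1, and S8 bonds to C9. S8 thus goes from one neighbour to two, and C5 from two neighbours to three. A ring of five atoms closes in `C=CC(=O)[C@H:1]1[CH2:9][S:8][N:3]=[C:5]1C=O`, and it can be read around in order: C9 is a methylene between C1 and S8, S8 is bonded to N3, N3 is doubly bonded to C5, and C5 is bonded to C1. C1 keeps one hydrogen, carries the remaining vinyl ketone chain and is a stereocentre as drawn. The formyl group stays on C5, both carbon-oxygen double bonds survive, and the product is drawn with no formal charges. What remains is the height of the barrier for this step. Energies are electronic, at B3LYP-D3(BJ)/def2-SVP; the barrier is counted from the complex of the two partners; each number in a solvent rests on single points at the gas-phase geometries and is set against the gas phase; 0.5 kcal/mol or less counts as about the same. For the addition of C5 and S8 to C1 and C9, the calculation finds a barrier of 5.2 kcal/mol in the gas phase. The conductor-like model raises the barrier by 0.8 kcal/mol in acetonitrile and raises it by 0.4 kcal/mol in toluene: the second counts as about the same as in the gas phase. SMD raises the barrier by 0.8 kcal/mol in acetonitrile and raises it by 0.6 kcal/mol in toluene. Which of the two continuum models is used, the conductor-like one or SMD, moves the barrier by no more than 0.5 kcal/mol for either solvent. The charges are IAO charges. The labelled atoms are C5, N3 and S8 of the three-atom unit and C1 and C9 of the reacting vinyl group; at them C5-C1 and S8-C9 form, C5-N3 goes from a triple to a double bond as drawn, and C1-C9 drops to a single bond. At the transition state the labelled atoms bear 0.18 e more charge, signs aside, than at the reactant end of the path. Take 100 steps computed alike whose labelled atoms bear over 0.10 e more charge, signs aside, at the transition state: acetonitrile in the conductor-like model lowers the barrier in 62 of them, leaves it about the same in 21 and raises it in 17; this step is among the 17 with the higher barrier; in SMD acetonitrile raises this step's barrier.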